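On seeing the structures, the forecaster thought of an addition of a methane carbon-hydrogen bond across the two ends of a conjugated four-atom chain. The structures themselves are `[CH4:1]` and `[H]/[N:7]=[C:4](\N)[C:9]#[C:5]C`, and the product is `C[C:5]([CH3:1])=[C:9]=[C:4](N)[NH2:7]`. As drawn, C1-C5 forms, N7-H1 forms and C1-H1 breaks, and the reacting atoms close a ring of six atoms at the transition state. To fix the names, partner A is `[CH4:1]`, which bears C1 and H1, and partner B is `[H]/[N:7]=[C:4](\N)[C:9]#[C:5]C`, which bears C4, C5, N7 and C9.

The forecaster reasoned that a six-membered array would let bond breaking and bond making happen in one motion. It reasoned that the difficulty would lie with methane, since its carbon-hydrogen bond was thought to be strong and to offer no lone pair or polarization as help. The forecaster argued that the amino group on C4 should push electron density toward N7, and that the nitrogen would then accept the migrating hydrogen readily while the methyl carbon would be drawn toward C5. Even with that help, the forecaster expected a barrier above those of ordinary pericyclic steps. For the geometry, it reasoned that the methane carbon-hydrogen bond should be stretched at the saddle point, since the hydrogen would have to travel to the nitrogen, and that the new carbon-carbon bond should still be long. On the position of the saddle point, the forecaster argued that an exothermic step should not be late, but that the cost of breaking the methane bond should carry it past early, so it guessed central.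

The calculation can now be followed item by item, beginning with geometry. The optimised saddle point has a single imaginary frequency of 1015i cm-1. For the carbon-carbon contact, the optimised structure shows C1-C5 at 2.31 Å at the transition state, to be set beside C1-C5 at 1.52 Å at the product end of the path. The blind forecast of 2.20 Å for C1-C5 at the transition state came out 0.11 Å too short, which counts as a hit. The methane bond starts as C1-H1 at 1.10 Å at the reactant end of the path and appears in the saddle point as C1-H1 at 1.55 Å at the transition state. On this second length, the forecast of 1.38 Å for C1-H1 came out 0.17 Å too short. The hydrogen's new partner is found with N7-H1 at 1.19 Å.

How far each bond has come is a matter of bond orders, and here charges are IAO charges and bond orders are Wiberg bond orders in the IAO basis, at B3LYP-D3(BJ)/def2-SVP. By that count C1-H1 stands at 66% of its change in bond order at the transition state, and N7-H1 stands at 61% of its change in bond order. For the carbon-carbon bond, C1-C5 stands at 34% of its change in bond order. In addition, on average the three forming and breaking bonds stand at 53% of their change in bond order. Regarding the place of the saddle point along the path, the blind forecast that the transition state would be central holds: the transition state is central.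

The energy remains, and a convention is needed: unless something else is named, an energy here is an electronic energy at ωB97M-V/def2-TZVP on geometries from B3LYP-D3(BJ)/def2-SVP in the gas phase, and a barrier is counted from the separated molecules. A split of the climb into parts is available at the level of the geometries: the 49.7 kcal/mol of electronic energy to distort partner A, the 30.5 kcal/mol of electronic energy to distort partner B and the electronic interaction energy of -28.2 kcal/mol between them add up to the barrier of 52.0 kcal/mol in electronic energy above the separated molecules at B3LYP-D3(BJ)/def2-SVP in the gas phase. Between the two partners, the electronic distortion energy of partner B at B3LYP-D3(BJ)/def2-SVP in the gas phase, 30.5 kcal/mol, is smaller than that of partner A, 49.7 kcal/mol. With the single-point energies the calculation arrives at a barrier of 59.4 kcal/mol in electronic energy above the separated molecules at ωB97M-V/def2-TZVP//B3LYP-D3(BJ)/def2-SVP in the gas phase. Set against this value, the blind forecast of 56.0 kcal/mol for the barrier in electronic energy above the separated molecules at ωB97M-V/def2-TZVP//B3LYP-D3(BJ)/def2-SVP in the gas phase came out 3.4 kcal/mol too low.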